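One look at `[CH2:5]=[N+:3]=[N-:4].C/[CH:2]=[CH:1]\C=O>>C[C@@H:2]1[N:4]=[N:3][CH2:5][C@@H:1]1C=O` and the opening thought is a new ring of five atoms. As drawn, from left to right, this step is a 1,3-dipolar cycloaddition of a diazo compound to an alkene. Partner A is `[CH2:5]=[N+:3]=[N-:4]`, which bears N3, N4 and C5, and partner B is `C/[CH:2]=[CH:1]\C=O`, which bears C1 and C2.

Reading the drawing, C1 carries the aldehyde group and C2 the methyl group, and these two groups sit cis across the double bond of partner B. In partner A, C5 is the methylene end, N4 is the terminal nitrogen and N3 stands between them. Two bonds form, C5-C1 and N4-C2. C1-C2 drops to a single bond, and so does C5-N3. The ring of the product runs C1, C2, N4, N3, C5 and back to C1. Three things are worth a guess from the drawing alone: the height of the barrier, the lengths of the forming bonds and the place of the transition state on the path.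

The forecaster reasoned that the aldehyde group on C1 would lower the empty orbital of the alkene, so that the filled orbital of the dipole would interact well with it. The methyl group on C2 should hinder bonding at N4 slightly, and the cis arrangement should add some cost of its own. The barrier should then sit a bit above that of an unsubstituted alkene, with the price of bringing two molecules together on top. For the lengths, the forecaster argued that C5 would be the electron-rich end of the dipole and, mistakenly, that the empty orbital of the alkene would be largest at C1, when the aldehyde group in fact makes it largest at the far carbon, C2. The forecaster expected C5-C1 to be the shorter of the two distances at the transition state and N4-C2 the longer. The forecaster judged that bond formation would be partial and the distortion of the partners moderate, and it concluded that the transition state would be central.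

Now for the calculation. The saddle point it locates has a single imaginary frequency of 449i cm-1, and the path has a single stage. C5-C1 makes up 60% of the stretching of the two forming bonds in the imaginary mode, and N4-C2 makes up 40% of the stretching of the two forming bonds in the imaginary mode. In this structure the reacting atoms form a ring of five atoms, and the arrangement is s-trans: the carbonyl group on C1 has its oxygen on the side of its bond to C1 away from the double bond C1-C2.

The optimised structure has a C5-C1 distance of 2.26 Å at the transition state. The forecast of 2.20 Å for C5-C1 turned out 0.06 Å too short, which counts as a hit. On the nitrogen side of the ring it has an N4-C2 distance of 2.18 Å. The forecast of 2.50 Å for N4-C2 turned out 0.32 Å too long. For scale, the path ends with a C5-C1 distance of 1.54 Å at the product end of the path and an N4-C2 distance of 1.49 Å.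

Distances alone leave open how much bonding is present, and that is the next thing to look at. Charges are IAO charges and bond orders are Wiberg bond orders in the IAO basis, at B3LYP-D3(BJ)/def2-SVP. The saddle point carries a bond order of 0.33 for C5-C1 at the transition state and a bond order of 0.35 for N4-C2. Among the bonds already present in the partners, it has a bond order of 1.32 for C5-N3, a bond order of 1.47 for C1-C2 and a bond order of 2.25 for N3-N4. C5-C1 has covered 33% of the way to its product bond order, and N4-C2 has covered 35% of the way to its product bond order. On average the two forming bonds stand at 34% of their change in bond order. The forming bonds show a synchronicity of 0.97 at the transition state, and at the transition state, N4-C2 and C5-C1 are about equally far along. On the position along the path, the blind forecast that the transition state would be central does not hold: the saddle point is early.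

Next come the separate partners and their orbitals. Partner A has the HOMO of partner A at -6.1 eV at B3LYP-D3(BJ)/def2-SVP and the LUMO of partner A at -1.4 eV at B3LYP-D3(BJ)/def2-SVP. Partner B has the HOMO of partner B at -6.9 eV at B3LYP-D3(BJ)/def2-SVP and the LUMO of partner B at -1.7 eV at B3LYP-D3(BJ)/def2-SVP. Pairing them up across the two molecules, the gap from the HOMO of partner B to the LUMO of partner A at B3LYP-D3(BJ)/def2-SVP, 5.5 eV, is larger than the gap from the HOMO of partner A to the LUMO of partner B at B3LYP-D3(BJ)/def2-SVP, 4.4 eV. Charge moves between the partners on the way to the saddle point: partner A has given up 0.11 e of charge at the transition state, and partner B has taken up 0.11 e of charge at the transition state.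

What does it cost to bring the two molecules into that shape? Energies are given in free energy (harmonic, 1 atm) at ωB97M-V/def2-TZVP//B3LYP-D3(BJ)/def2-SVP in the gas phase and a barrier is counted from the separated molecules, unless something else is named. Partner A carries an electronic distortion energy of partner A of 20.6 kcal/mol at B3LYP-D3(BJ)/def2-SVP in the gas phase. Partner B carries an electronic distortion energy of partner B of 7.8 kcal/mol at B3LYP-D3(BJ)/def2-SVP in the gas phase. Against those stands an electronic interaction energy of -16.5 kcal/mol between the two distorted partners at the transition state at B3LYP-D3(BJ)/def2-SVP in the gas phase. Comparing the two ends of the step, the calculation has a reaction energy that comes to -20.2 kcal/mol between the separate, relaxed molecules of the two sides, in free energy (harmonic, 1 atm) at ωB97M-V/def2-TZVP//B3LYP-D3(BJ)/def2-SVP in the gas phase. Between those ends lies the saddle point, with a barrier that comes to 12.0 kcal/mol above the separated molecules, in electronic energy at B3LYP-D3(BJ)/def2-SVP in the gas phase. The calculation then arrives at a barrier that comes to 27.5 kcal/mol above the separated molecules, in free energy (harmonic, 1 atm) at ωB97M-V/def2-TZVP//B3LYP-D3(BJ)/def2-SVP in the gas phase. The blind forecast of 24.0 kcal/mol for the barrier in free energy (harmonic, 1 atm) above the separated molecules at ωB97M-V/def2-TZVP//B3LYP-D3(BJ)/def2-SVP in the gas phase turned out 3.5 kcal/mol too low.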